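Student: How high is the barrier for joining these two molecules, and how far does that number depend on the level of theory?

Tutor: Let us take the drawing before any energy: `C/[CH:7]=[N:6]/N.N/[CH:9]=[N:8]/O>>C[C@@H:7]1[N:8](O)[C@H:9](N)[N:6]1N`. In the left-hand molecule, C7 carries a methyl group and is double-bonded to N6, which carries an amino group. In the right-hand molecule, C9 carries an amino group and is double-bonded to N8, which carries a hydroxyl group. The product is a ring of four atoms: C7, N8, C9 and N6. Reading across the arrow, C7-N8 forms and N6-C9 forms. C7-N6 drops to a single bond, and C9-N8 drops to a single bond. At the saddle point of this step, the reacting atoms form a ring of four atoms.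

The saddle point and the minima on both sides were optimised at B3LYP-D3(BJ)/def2-SVP. Every other level here is a single point on those structures. That leaves two questions. How high is the saddle point above the separated molecules? And how far does that number differ from level to level? For the energies, what follows is electronic energy at B3LYP-D3(BJ)/def2-SVP in the gas phase wherever nothing else is named, with each barrier counted from the separated molecules. The calculation gives a 56.4 kcal/mol barrier in electronic energy above the separated molecules at B3LYP-D3(BJ)/def2-SVP in the gas phase.

Now keep those structures untouched and take another level. The saddle point comes out with a 62.9 kcal/mol barrier in electronic energy above the separated molecules at B3LYP/def2-SVP//B3LYP-D3(BJ)/def2-SVP in the gas phase. Going from B3LYP-D3(BJ)/def2-SVP to B3LYP/def2-SVP//B3LYP-D3(BJ)/def2-SVP, in electronic energy in the gas phase, raises the barrier, counted from the separated molecules, by 6.5 kcal/mol.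

One further single point remains on the same structures. This single point yields a 55.8 kcal/mol barrier in electronic energy above the separated molecules at ωB97M-V/def2-TZVP//B3LYP-D3(BJ)/def2-SVP in the gas phase. Going from B3LYP-D3(BJ)/def2-SVP to ωB97M-V/def2-TZVP//B3LYP-D3(BJ)/def2-SVP, in electronic energy in the gas phase, moves the barrier, counted from the separated molecules, by 0.7 kcal/mol, which counts as about the same.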